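What can be read off the drawings alone? A ketene meets an aldehyde: `O=[C:2]=[CH:5]F` in the fluoro member, `O=[C:2]=[CH:5]Br` in the bromo member, and `CC(C)[CH:4]=[O:3]` in both. C5 is the ketene end that carries the halogen and one hydrogen, and C2 is the central ketene carbon. C4 is the aldehyde carbon that carries the isopropyl group, and O3 is its oxygen. C5-C4 and C2-O3 form. The fluoro member ends in `CC(C)[C@@H:4]1[O:3][C:2](=O)[C@H:5]1F` and the bromo member in `CC(C)[C@H:4]1[O:3][C:2](=O)[C@@H:5]1Br`, each with a four-membered ring. The one change is the halogen on C5, an atom that gains a bond.

What did a forecaster make of the structures alone? The forecaster reasoned that O3 would reach C2 first, and that negative charge would then gather on C5. Fluorine should stabilise that charge through its stronger inductive pull, and it should also sharpen C2 toward O3. Fluorine should also unsettle the ketene through pi donation into C5. The forecaster judged that bromine would offer less of both. The forecaster expected the clearly lower barrier for the fluoro member, and it guessed a figure for the gap.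

Energies are given in electronic energy at ωB97M-V/def2-TZVP//B3LYP-D3(BJ)/def2-SVP in the gas phase, unless something else is named, and a barrier is counted from the separated molecules. The blind forecast that the fluoro member would have the lower barrier holds: the barrier in electronic energy above the separated molecules at ωB97M-V/def2-TZVP//B3LYP-D3(BJ)/def2-SVP in the gas phase for the bromo member, 17.7 kcal/mol, is higher than that for the fluoro member, 11.3 kcal/mol. On the size of the gap, the blind forecast of 2.5 kcal/mol for the gap by which the fluoro member would lie below the other, both barriers taken in electronic energy above the separated molecules at ωB97M-V/def2-TZVP//B3LYP-D3(BJ)/def2-SVP in the gas phase, came out 3.9 kcal/mol too small. Stated from one member to the other, the barrier in electronic energy above the separated molecules at ωB97M-V/def2-TZVP//B3LYP-D3(BJ)/def2-SVP in the gas phase of the bromo member lies 6.4 kcal/mol above that of the fluoro member.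

What has to be known next is what differs at the transition state. The halogen stands on C5. The bond to question at that atom is C5-C4. How long is it in the two optimised structures? C5-C4 at the transition state of the bromo member, 2.39 Å, is shorter than that bond at the transition state of the fluoro member, 2.46 Å. For the next question, bond orders are Wiberg bond orders in the IAO basis, at B3LYP-D3(BJ)/def2-SVP. How far has C5-C4 come by that gauge? The share of its change in bond order that C5-C4 has made at the transition state of the fluoro member, 23%, and that at the transition state of the bromo member, 27%, are about the same.

C2-O3 forms at C2, the neighbour of C5. What is its length? C2-O3 at the transition state of the bromo member, 1.72 Å, is shorter than that bond at the transition state of the fluoro member, 1.78 Å. And its share of the change? The share of its change in bond order that C2-O3 has made at the transition state of the bromo member, 44%, is larger than that at the transition state of the fluoro member, 37%. Where on the path do these points stand? The transition state is early in both members. Where does the step end? The reaction energy in electronic energy between the separate, relaxed molecules of the two sides at ωB97M-V/def2-TZVP//B3LYP-D3(BJ)/def2-SVP in the gas phase for the bromo member, -37.7 kcal/mol, is higher than that for the fluoro member, -45.8 kcal/mol. How much of the barrier gap hangs on the level? The barrier in electronic energy above the separated molecules at B3LYP-D3(BJ)/def2-SVP in the gas phase for the bromo member, 14.1 kcal/mol, is higher than that for the fluoro member, 8.0 kcal/mol.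

And the C5-C4 distance at the transition state, does it go along with the barrier?

In this pair the lower barrier in electronic energy above the separated molecules at ωB97M-V/def2-TZVP//B3LYP-D3(BJ)/def2-SVP in the gas phase goes with the longer C5-C4 distance at the transition state.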